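What was the forecaster's first thought on seeing these structures? Here they are on the board: `C/[N:2]=[CH:4]/[O:3][C:7](=O)c1ccncc1>>C[N:2]([CH:4]=[O:3])[C:7](=O)c1ccncc1`.

The step drawn here, read from left to right, is a Mumm rearrangement.

The forecaster pictured the imine nitrogen N2 attacking the carbonyl carbon C7, with the bond from C7 to O3 giving way. Read the drawing with me before we go on. On the left, N2 carries the methyl group and is double-bonded to C4, C4 is joined to O3, and O3 is joined to C7, which bears the pyridine ring. On the right, N2 carries the methyl group, C4 and C7, and C4 is double-bonded to O3. So N2-C7 forms and O3-C7 breaks, while C4-N2 drops to a single bond and C4-O3 rises to a double bond.

What would that attack look like? The forecaster pictured N2, C4, O3 and C7 closed into a small ring at the transition state. In that ring C7 would be bonded partially to both heteroatoms at once, like a tetrahedral intermediate squeezed into a tight space.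

How high should the barrier be? The forecaster argued that the product should gain from a nitrogen lone pair delocalized over two carbonyls. The reactant would have only the weaker conjugation of an imidate, and the forecaster concluded that the step should run noticeably downhill. The forecaster judged the pyridine ring electron-poor. That should make C7 a good electrophile and ease the attack by N2. The forecaster also mistook the pyridinecarbonyl group for a reasonable leaving group at oxygen, though it is the electrophile being transferred and the leaving group is the imidate oxygen O3. On the forecaster's reasoning, both effects should lower the barrier. The methyl group on nitrogen should add a little nucleophilicity. Against all this the forecaster set the geometry of the small ring. Poor orbital overlap and distorted angles there should push the barrier back up.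

And the lengths? The forecaster expected N2-C7 to be somewhat longer than O3-C7 at the transition state. The forecaster pictured C7 pyramidalizing toward both partners. Where on the path should the transition state lie? The forecaster concluded that a downhill step through a nearly symmetric arrangement should have it central.

Now you turn to the calculation. Unless something else is named, an energy here is an electronic energy at ωB97M-V/def2-TZVP on geometries from B3LYP-D3(BJ)/def2-SVP in the gas phase, and a barrier is counted from the reactant at its lowest located minimum. The overall balance of the step comes out as a -17.7 kcal/mol reaction energy in electronic energy between the separate, relaxed molecules of the two sides at ωB97M-V/def2-TZVP//B3LYP-D3(BJ)/def2-SVP in the gas phase.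

How high is the climb? The calculation finds a 23.8 kcal/mol barrier in electronic energy above the reactant at its lowest located minimum at ωB97M-V/def2-TZVP//B3LYP-D3(BJ)/def2-SVP in the gas phase. The blind forecast of 28.0 kcal/mol for the barrier in electronic energy above the reactant at its lowest located minimum at ωB97M-V/def2-TZVP//B3LYP-D3(BJ)/def2-SVP in the gas phase lies 4.2 kcal/mol over the calculated value.

Take the forming bond next. Against N2-C7 at 1.41 Å at the product end of the path stands N2-C7 at 1.90 Å at the transition state. The forecast of 1.95 Å for N2-C7 is 0.05 Å longer than the calculated value and counts as a hit.

And the breaking bond? It starts from O3-C7 at 1.40 Å at the reactant end of the path and reaches O3-C7 at 1.80 Å at the transition state. The forecast of 1.85 Å for O3-C7 is 0.05 Å longer than the calculated value and counts as a hit.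

For the look of the transition state you need one more convention: by bond order is meant the Wiberg bond order in the IAO basis, by charge the IAO charge, at B3LYP-D3(BJ)/def2-SVP. The optimised structure has N2-C7 with a bond order of 0.43 at the transition state and O3-C7 with a bond order of 0.46. Around C4 you read C4-O3 with a bond order of 1.32 and C4-N2 with a bond order of 1.60.

What do the atoms carry? At O3 the calculation pairs a charge of -0.34 e on O3 at the reactant end of the path with a charge of -0.43 e on O3 at the transition state. At N2 it pairs a charge of -0.31 e on N2 at the reactant end of the path with a charge of -0.26 e on N2 at the transition state. At C7 it pairs a charge of 0.53 e on C7 at the reactant end of the path with a charge of 0.48 e on C7 at the transition state.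

How far have the two bonds come? N2-C7 stands at 40% of its change in bond order, and O3-C7 stands at 51% of its change in bond order. The two forming and breaking bonds have made 45% of their change in bond order on average. The blind forecast that the transition state would be central holds: this is a central transition state.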